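In `N#Cc1ccc([C:2]#[N+:6][N-:7][C:10]2=[C:9]([CH3:8])CCC2)cc1>>N#Cc1ccc(/[CH:2]=[N:6]/[N:7]=[C:10]2/CCC[C:9]2=[CH2:8])cc1`, the bond to make is H8-C2 and the bond to break is H8-C8. As drawn, from left to right, this step is a [1,6] shift of hydrogen from a methyl group, cis to the dipole on the far carbon of the vinyl group, to the nitrile carbon of an N-vinyl nitrile imine, giving an azine. This shift is one of two rival steps of this nitrile imine, and this calculation does not show it to beat the other, ring closure to a 4H-pyrazole.

The left side is one molecule carrying a charge pair, with the formal plus on N6 and the formal minus on N7. C2 is triple-bonded to N6, holds no hydrogen, and carries a phenyl ring with a cyano group para to it. N7 is bonded to N6 and to C10. The carbocycle on this side is a cyclopentene with three methylene groups. C10 and C9 are the two carbons of its double bond, and C9 carries C8, a methyl carbon with H8 among its three hydrogens.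

The right side is one molecule with no formal charges on N6 or N7. H8 passes from C8 to C2. C2 then bears the former H8, the phenyl ring and N6, and C8 is a methylene end with two hydrogens. C8-C9 rises to a double bond. C9-C10 drops to a single bond. C10-N7 rises to a double bond. N6-C2 is drawn triple on the left and double on the right. The chain C2, N6, N7, C10 has a double bond at each end and a nitrogen-nitrogen single bond in the middle. The ring on this side holds no double bond of its own: C9 and C10, neighbours in it, each carry a double bond to an atom outside it, C8 on C9 and N7 on C10.

A reaction energy is the difference between the reactant and the product, each at its lowest located minimum; the energies are electronic, in the gas phase; both levels are run on one set of geometries, from B3LYP-D3(BJ)/def2-SVP. At B3LYP-D3(BJ)/def2-SVP this step's reaction energy is -20.9 kcal/mol; at B3LYP-D3(BJ)/def2-TZVP it is -22.2 kcal/mol, a shift of -1.3 kcal/mol. Within the class, over 99 counted steps, the shift has its median at -1.4 kcal/mol; -1.9 kcal/mol to -0.7 kcal/mol holds eight of ten; this step is among those counted and lies inside that span. On a further step of the class, the estimate of the reaction energy at B3LYP-D3(BJ)/def2-TZVP is the value at B3LYP-D3(BJ)/def2-SVP less 1.4 kcal/mol, with a margin of 0.7 kcal/mol, that span's farthest reach from its median; that margin is on the change of level alone. For this step the rule yields -20.9 kcal/mol less 1.4 kcal/mol, that is -22.3 kcal/mol; the calculation at B3LYP-D3(BJ)/def2-TZVP has -22.2 kcal/mol; the two values lie 0.1 kcal/mol apart, inside the margin; if the 1.4 kcal/mol is left out, the gap comes to 1.3 kcal/mol.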